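Student: People quote several different numbers as the barrier of one step, so what does "the barrier" of this one mean?

Tutor: Let us start with the step as drawn: `C/[CH:7]=[N+:6](/C)[O-:8].CO/[CH:3]=[CH:2]/C#N>>CO[C@H:3]1[O:8][N:6](C)[C@H:7](C)[C@@H:2]1C#N`. On the left-hand partner, C7 carries a methyl group and is double-bonded to N6. N6 carries a second methyl group and the formal positive charge, and O8 on N6 carries the formal negative charge. On the other partner, C3 carries the methoxy group, C2 carries the cyano group, and the two carbons are joined by a double bond. Bonds C7-C2 and O8-C3 form, while C7-N6 and C2-C3 drop to single bonds. The product is a ring holding C2, C3, O8, N6 and C7.

The step drawn here, read from left to right, is a 1,3-dipolar cycloaddition of a nitrone to an alkene.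

Before any number, think about what the structures suggest. One would expect both partners to give up their conjugation on the way to the transition state, so the barrier should not be unusually low. The forecaster reasoned that trading two pi bonds for two sigma bonds would make the step strongly downhill. It reasoned that a C3 flanked by two oxygens would add to that gain. Closing the ring and losing conjugation were thought to offset part of it.

Now we need a convention for the count: unless something else is named, an energy here is an electronic energy at ωB97M-V/def2-TZVP on geometries from B3LYP-D3(BJ)/def2-SVP in the gas phase and a barrier is counted from the separated molecules. The transition state computed for this step is the exo one; the endo one lies lower in energy. For the climb itself, the calculation finds a barrier of 11.6 kcal/mol at ωB97M-V/def2-TZVP//B3LYP-D3(BJ)/def2-SVP in the gas phase, in electronic energy, above the separated molecules. The blind forecast of 17.0 kcal/mol for the barrier in electronic energy above the separated molecules at ωB97M-V/def2-TZVP//B3LYP-D3(BJ)/def2-SVP in the gas phase came out 5.4 kcal/mol too high.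

Separated molecules are one possible starting point. The two partners can also settle into a complex, and that minimum is a second one. Measured from that complex, the same saddle point has a barrier of 20.1 kcal/mol at ωB97M-V/def2-TZVP//B3LYP-D3(BJ)/def2-SVP in the gas phase, in electronic energy, above the complex of the two partners.

The gap between these two zeros can also be read with the method that produced the geometries.

Counted from the complex of the two partners the barrier in electronic energy at B3LYP-D3(BJ)/def2-SVP in the gas phase is 11.5 kcal/mol higher than counted from the separated molecules. One caution: in a basis of this size each partner borrows the other's basis functions once the two are close, which lowers the complex and the transition state by a few kcal/mol against the separated molecules (basis-set superposition).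

Next, keep the structures in place and change only the method used for the energy.

One set of structures, the saddle point and the minima on both sides as optimised at B3LYP-D3(BJ)/def2-SVP, gives a barrier in electronic energy above the separated molecules in the gas phase of 6.7 kcal/mol at B3LYP-D3(BJ)/def2-SVP, 10.0 kcal/mol at M06-2X/6-311+G(d,p), 12.8 kcal/mol at ωB97X-D/6-311+G(d,p) and 11.6 kcal/mol at ωB97M-V/def2-TZVP. Going from B3LYP-D3(BJ)/def2-SVP to M06-2X/6-311+G(d,p)//B3LYP-D3(BJ)/def2-SVP, in electronic energy in the gas phase, raises the barrier, counted from the separated molecules, by 3.3 kcal/mol, and going from B3LYP-D3(BJ)/def2-SVP to ωB97X-D/6-311+G(d,p)//B3LYP-D3(BJ)/def2-SVP, in electronic energy in the gas phase, raises the barrier, counted from the separated molecules, by 6.1 kcal/mol.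

That leaves the question of where the step leads. The path ends with a -23.5 kcal/mol reaction energy at ωB97M-V/def2-TZVP//B3LYP-D3(BJ)/def2-SVP in the gas phase, in electronic energy, between the minima at the two ends of the path. The geometry's own method gives a -15.2 kcal/mol reaction energy at B3LYP-D3(BJ)/def2-SVP in the gas phase, in electronic energy, between the minima at the two ends of the path. The third figure is a -32.0 kcal/mol reaction energy at ωB97M-V/def2-TZVP//B3LYP-D3(BJ)/def2-SVP in the gas phase, in electronic energy, between the separate, relaxed molecules of the two sides. The blind forecast of -29.0 kcal/mol for the reaction energy in electronic energy between the separate, relaxed molecules of the two sides at ωB97M-V/def2-TZVP//B3LYP-D3(BJ)/def2-SVP in the gas phase came out 3.0 kcal/mol too high.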